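The pentafluorophenyl member: `CC(C)(c1c(F)c(F)c(F)c(F)c1F)[C:6]#[CH:1].Cl[B:7](Cl)[Cl:9]>>CC(C)(c1c(F)c(F)c(F)c(F)c1F)/[C:6](=[CH:1]/[Cl:9])[B:7](Cl)Cl`. The 4-nitrophenyl member: `CC(C)(c1ccc([N+](=O)[O-])cc1)[C:6]#[CH:1].Cl[B:7](Cl)[Cl:9]>>CC(C)(c1ccc([N+](=O)[O-])cc1)/[C:6](=[CH:1]/[Cl:9])[B:7](Cl)Cl`.

The two reactions shown share their class: either one, taken from left to right as drawn, is a haloboration of an alkyne, boron and the halogen adding to one side over four centres.

Both left-hand sides hold two separate molecules: boron trichloride, in which B7 bears three chlorine atoms, one of them Cl9, and a terminal alkyne, in which C1 bears hydrogen and C6 bears a quaternary carbon with two methyl groups and an aryl ring. Both right-hand sides hold one molecule, an alkene in which C6 bears B7 and the quaternary carbon, while C1 bears Cl9 and the hydrogen. B7 keeps two chlorine atoms. The right-hand side has two bonds that the left-hand side lacks, C6-B7 and C1-Cl9, and B7-Cl9 is gone. C6-C1 is drawn as a triple bond on the left-hand side and as a double bond on the right-hand side. The one group changed is the aryl ring on the quaternary carbon. In the pentafluorophenyl member, this six-membered carbon ring has a fluorine atom on each of the five positions other than the point of attachment. In the 4-nitrophenyl member, it has a nitro group opposite the point of attachment and hydrogen on the other four positions. The quaternary carbon separates the group from C6, on the left-hand side and on the right-hand side alike.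

Reaction energies are ranked with their signs, the more negative being the lower, and not ranked at 1.0 kcal/mol or less apart; for both members the reaction energy is taken between the separate, relaxed molecules of the two sides, right-hand side less left-hand side; only the kind of energy changes; level and medium stay B3LYP-D3(BJ)/def2-SVP and the gas phase; reactants and products keep the structures optimised at B3LYP-D3(BJ)/def2-SVP, where their harmonic frequencies are computed as well; the conditions behind a free energy are an ideal gas at 1 atm for each molecule, and 298.15 K; where two molecules become one, the free motion of two is traded for vibration in one, and the entropy so lost puts the reaction energy in free energy above the electronic one.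

The reaction energies in electronic energy are -20.9 kcal/mol (the pentafluorophenyl member) and -19.4 kcal/mol (the 4-nitrophenyl member); the pentafluorophenyl member's reaction energy is the lower of the two, by 1.5 kcal/mol.

The pentafluorophenyl member has a reaction energy of -6.5 kcal/mol in free energy, the 4-nitrophenyl member one of -4.7 kcal/mol: a difference of 1.8 kcal/mol, and the pentafluorophenyl member lies lower.

Run the 4-nitrophenyl member's reaction forwards and the pentafluorophenyl member's backwards, on paper: the energy of that exchange is the 4-nitrophenyl member's reaction energy less the pentafluorophenyl member's.

On going from electronic energy to free energy the reaction energy of the pentafluorophenyl member shifts by +14.4 kcal/mol, the one of the 4-nitrophenyl member by +14.7 kcal/mol; the difference was +1.5 kcal/mol and becomes +1.8 kcal/mol: a change of 0.3 kcal/mol.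

The count for this class covers 52 pairs built from 61 reactions: the median sizes are 14.0 kcal/mol for the shift of a reaction energy and 0.4 kcal/mol for the change of a difference; in eight pairs out of ten the change stays at 0.8 kcal/mol or less; for the 28 pairs that can be ranked in electronic energy, the ranking in free energy is the same in 25, reversed in none and too close to call in 3; this pair was itself counted for the class.

In the case of one more pair from this class, take the difference as it stands in electronic energy and use that value in free energy: eight pairs out of ten stay within 0.8 kcal/mol; in 25 of the 28 ranked pairs the lower member stays the same; one reaction energy alone shifts by 14.0 kcal/mol in the median, at least double the 0.4 kcal/mol of a difference; the counts compare one setting with the other and give no verdict on the harmonic treatment.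

Carried over unchanged, this pair's difference would be off by 0.3 kcal/mol, within the 0.8 kcal/mol allowed; and the pentafluorophenyl member keeps the lower reaction energy from electronic energy to free energy.

How often such an estimate holds was counted on some computed cases of the class; for further cases it may hold less often.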